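The bonds to be made in `[N-:2]=[N+:9]=[O:4].CC(=O)O[CH:5]=[C:7](C)C>>CC(=O)O[C@H:5]1[O:4][N:9]=[N:2][C:7]1(C)C` are O4-C5 and N2-C7, and none is broken outright. The step drawn here, read from left to right, is a 1,3-dipolar cycloaddition of nitrous oxide to an alkene. Two molecules stand on the left. Nitrous oxide is a chain of three atoms, N2, N9 and O4, with a double bond on each side of the central N9; its formal charges are drawn as plus on N9 and minus on the terminal N2. The alkene is the acetate ester of an enol: its double bond joins C5 to C7, C5 carries one hydrogen and the ester oxygen, and C7 carries two methyl groups. A single molecule stands on the right, built on a five-membered ring that runs C5, O4, N9, N2, C7 and closes back on C5. O4-N9 drops to a single bond, and C5-C7 drops to a single bond. Within the ring, N9 and N2 are joined by a double bond, and the drawn charges are gone. The ester oxygen and O4 both stand on C5, which has four different substituents and is drawn as a stereocentre of one configuration. The two methyl groups on C7 are identical, and C7 bears no stereo mark.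
One set of geometries, optimised at B3LYP-D3(BJ)/def2-SVP, serves both levels; a reaction energy is the difference between the separate, relaxed molecules of the two sides; the energies are electronic, in the gas phase. From B3LYP-D3(BJ)/def2-SVP to B3LYP-D3(BJ)/def2-TZVP this step's reaction energy goes from -11.1 kcal/mol to -7.7 kcal/mol, a shift of +3.4 kcal/mol. Over 152 counted steps of this class, the median shift is +4.0 kcal/mol, with eight of ten between +3.4 kcal/mol and +4.7 kcal/mol; this step is among those counted and lies at the lower end of that span. With a further step of this class in hand, the class's rule gives that step's reaction energy at B3LYP-D3(BJ)/def2-TZVP as the one at B3LYP-D3(BJ)/def2-SVP plus 4.0 kcal/mol; 0.7 kcal/mol is the margin (how far that span reaches from its median); what the margin covers is the shift's spread among the counted steps, not the error of either level. This step by the rule: -11.1 kcal/mol plus 4.0 kcal/mol comes to -7.1 kcal/mol; the calculation at B3LYP-D3(BJ)/def2-TZVP has -7.7 kcal/mol, 0.6 kcal/mol away, inside the margin. B3LYP-D3(BJ)/def2-TZVP puts this step's reaction energy too high: on the same geometries ωB97M-V/def2-TZVP gives -17.6 kcal/mol.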